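Notes to self on the ring opening `C=[C:2]1[CH:8]=[N:1][N:3]=[C:7]1N>>C=[C:2]=[CH:8]/[N:1]=[N:3]/[C-:7]=[NH2+]`.

The forecaster thought first of a ring opening in which nothing new is bonded. The structures show that directly. The reactant `C=[C:2]1[CH:8]=[N:1][N:3]=[C:7]1N` is a ring of five atoms, with a methylene group outside the ring on C2 and an amino group on C7. In the product `C=[C:2]=[CH:8]/[N:1]=[N:3]/[C-:7]=[NH2+]` the ring is gone. C7-C2 breaks, and that is the only bond that is cut. C2 ends up as the middle carbon of an allene, so C2-C8 rises to a double bond. C8-N1 and C7-N3 drop to single bonds, and N3-N1 and the bond from C7 to the amino nitrogen rise to double bonds. C7 is drawn with a negative formal charge beside a positively charged nitrogen.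

Now the reasoning behind the guesses. The forecaster reasoned that the cost of the step would be the loss of one carbon-carbon sigma bond, with no new bond to pay it back. It thought that the methylene group on C2 would help by letting the freed orbital go into an allene. It mistakenly thought that the amino group on C7 would spread out the electron pair left on that carbon, when in fact that group is a pi donor and gives its own lone pair to C7. The forecaster argued that cumulated double bonds and the lost sigma bond should still put the open form above the ring. From that it expected a transition state that looks like the product. The forecaster assumed that C7-C2 would have to stretch a long way before the pi system had rearranged, and that the amino group's help would come in only once the bond was largely gone. For the barrier it guessed a value typical of an assisted sigma-bond cleavage, with a penalty for making the allene.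

On to the calculation, geometry to begin with. In the ring the calculation gives a C7-C2 distance of 1.49 Å at the reactant end of the path. At the saddle point it gives a C7-C2 distance of 2.49 Å at the transition state, and the stationary point carries a single imaginary frequency of 277i cm-1. As for the course of the path, the path has a single stage.

A word on conventions: the bond orders are of Wiberg's kind, in the IAO basis and the charges are IAO charges. What remains of the sigma bond is a bond order of 0.21 for C7-C2 at the transition state, and C7-C2 has covered 86% of the way to its product bond order. Around the rest of the former ring the calculation gives a bond order of 1.66 for C2-C8, a bond order of 1.24 for C8-N1 and a bond order of 1.47 for N3-N1. For the bond next to the amino carbon it gives a bond order of 1.74 for C7-N3. On that carbon itself the calculation finds a charge of 0.23 e on C7 at the reactant end of the path and then a charge of 0.05 e on C7 at the transition state.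

Energies next: energies are given in electronic energy at B3LYP-D3(BJ)/def2-SVP in the gas phase, unless something else is named, and a barrier is counted from the minimum at the reactant end of the path. The calculation gives a 60.8 kcal/mol barrier in electronic energy above the minimum at the reactant end of the path at B3LYP-D3(BJ)/def2-SVP in the gas phase. For the whole step it gives a reaction energy of 57.8 kcal/mol in electronic energy between the minima at the two ends of the path at B3LYP-D3(BJ)/def2-SVP in the gas phase.

Verdicts, item by item. On the position of the saddle point: the blind forecast that the transition state would be late holds: the saddle point is late. On the breaking bond: the blind forecast of 2.20 Å for C7-C2 at the transition state came out 0.29 Å too short. On the height of the climb: the blind forecast of 38.0 kcal/mol for the barrier in electronic energy above the minimum at the reactant end of the path at B3LYP-D3(BJ)/def2-SVP in the gas phase came out 22.8 kcal/mol too low. This step's barrier is better taken from ωB97M-V/def2-TZVP, which on the same geometries gives 67.8 kcal/mol.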